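A: Two bonds matter in `O=c1n(CC(C)C)c[n:5]c2c1c(C(=O)NCc1ccccc1)c(o2)C.[CH3:9][Br:8]>>o1c2c(c(C(=O)NCc3ccccc3)c1C)c(=O)n(CC(C)C)c[n+:5]2[CH3:9].[Br-:8]`: N5-C9 forms and C9-Br8 breaks.

B: What do the structures show at N5?

A: In the substrate N5 is a neutral ring nitrogen bonded to two ring carbons. In the product N5 carries the methyl group and a formal positive charge, and the bromine is a separate anion.

A: What happens here is a substitution of halide by a pyridine-type ring nitrogen.

B: How high is the saddle point between those two sides? And when we say "the barrier", which kind of energy do we mean, and counted from what?

A: Take the convention: the scale is gas-phase electronic energy, from the separated molecules, where nothing else is named.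

A: Behind both energies and geometries stands OrbMol v2, which is a neural network potential.

B: So what is the height?

A: The computation finds a barrier of 35.2 kcal/mol in electronic energy above the isolated molecules. A single initial conformer lies behind the barrier.

B: That is bare electronic energy. What is the next kind of energy we can place?

A: Free energy, with the low modes treated after Grimme: the entropy of each vibration lies between that of a harmonic oscillator and that of a free rotor, the softer the vibration the closer to the rotor, while zero-point energy and enthalpy stay harmonic.

B: And the height in those terms?

A: The saddle point stands at a barrier of 46.9 kcal/mol in free energy (Grimme's treatment of low modes, 298 K, 1 atm) above the separate molecules.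

A: The barrier measured from the isolated molecules climbs by 11.7 kcal/mol when free energy is used instead of electronic energy.

B: With two partners, is there a second place to count from?

A: There is, and the computation returns a barrier of 37.7 kcal/mol in electronic energy above the complex of the two partners.

A: The electronic barrier is 2.5 kcal/mol higher from the complex of both partners than from the separate molecules.

B: And in free energy?

A: In free energy the saddle point has a barrier of 39.9 kcal/mol in free energy above the partners' complex. The potential approximates ωB97M-V in def2-TZVPD.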